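`C[C:5](=O)[O:8]/[C:2](C)=[C:7](/C(F)F)[C:3](C(F)(F)F)=[O:6]`

Bond to make: O6-C5. Bond to break: O8-C5. The reaction as drawn is `C[C:5](=O)[O:8]/[C:2](C)=[C:7](/C(F)F)[C:3](C(F)(F)F)=[O:6]>>C[C:5](=O)[O:6]/[C:3](C(F)(F)F)=[C:7](/C(F)F)[C:2](C)=[O:8]`. As drawn, from left to right, this step is a 1,5-shift of an acyl group between the two oxygens of an enol ester of a 1,3-dicarbonyl compound.

Reactant first. Its one carbon-carbon double bond is C7-C2. C2 bears a methyl group and the ester oxygen O8, and O8 carries the acetyl group, whose carbonyl carbon is C5. C5 bears a methyl group and its own carbonyl oxygen. C7 bears a difluoromethyl group and C3. C3 is a ketone carbon, with a trifluoromethyl group and the carbonyl oxygen O6. Reading along the chain from the acetyl carbon, the atoms are C5, O8, C2, C7, C3, O6. The two ends of the enol part carry different groups: a methyl group on C2, a trifluoromethyl group on C3. Reactant and product are therefore two different isomers, and this shift is no identity reaction.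

At C5, O8-C5 breaks and O6-C5 forms, with the acetyl group staying whole. Along the chain, in the same step, C3-C7 rises to a double bond, C7-C2 drops to a single bond, C2-O8 rises to a double bond and O6-C3 drops to a single bond. The methyl, difluoromethyl and trifluoromethyl groups all stay on their carbons.

New in the product: O6 is the ester oxygen and bears the acetyl group, C3 is an enol ester carbon double-bonded to C7, and C2 is a ketone carbon with O8 as its carbonyl oxygen.

Gas phase, electronic energies, barriers from the reactant at its lowest located minimum; the geometries come from B3LYP-D3(BJ)/def2-SVP. From M06-2X/def2-TZVP to ωB97M-V/def2-TZVP this step's barrier goes from 15.9 kcal/mol to 13.2 kcal/mol: by -2.7 kcal/mol. Eight of ten of the 160 steps of its class computed alike show a move between -2.6 kcal/mol and -1.7 kcal/mol, with a median of -2.1 kcal/mol: this step lies under the lower end of that span. Add the class's median to a barrier at M06-2X/def2-TZVP: in eight of ten or more of these steps the sum lay within 0.5 kcal/mol of the barrier at ωB97M-V/def2-TZVP; on a next step of the class allow for as much. On this step itself 15.9 kcal/mol with the median added gives 13.8 kcal/mol, 0.6 kcal/mol from the 13.2 kcal/mol at ωB97M-V/def2-TZVP: outside that allowance.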